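`C/[CH:4]=[CH:6]/[CH:3]=[CH:8]/C=O.FC(F)(F)[CH:1]=[O:9]>>C[C@@H:4]1[CH:6]=[CH:3][C@H:8](C=O)[O:9][C@H:1]1C(F)(F)F`

`CO/[CH:8]=[CH:3]/[CH:6]=[CH:4]/C.FC(F)(F)[CH:1]=[O:9]>>CO[C@@H:8]1[CH:3]=[CH:6][C@H:4](C)[C@@H:1](C(F)(F)F)[O:9]1`

Each of the two reactions drawn here, read from left to right, is a hetero-Diels-Alder reaction of a diene with a heterodienophile.

In both reactions one partner is the same molecule, trifluoroacetaldehyde, whose carbonyl group joins C1 to O9 and whose C1 carries a trifluoromethyl group. The other partner is in both cases an open-chain diene with the double bonds C4-C6 and C3-C8, linked through the single bond C6-C3, and with a methyl group on C4. Two bonds form: C4-C1 and C8-O9. No bond is broken outright. C4-C6, C3-C8 and C1-O9 each drop to a single bond, and C6-C3 rises to a double bond. The one group that is changed sits on C8, an atom that gains a bond: the formyl member has a formyl group there, attached through its carbon, and the methoxy member has a methoxy group, attached through its oxygen. Each product is a six-membered ring of C1, C4, C6, C3, C8 and O9, with the double bond C6-C3, the trifluoromethyl group on C1 and the methyl group on C4. At C8, the product of the formyl member carries its aldehyde group, and the product of the methoxy member carries two oxygens, O9 and the methoxy oxygen.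

Both kinds of energy rest on the geometries computed at B3LYP-D3(BJ)/def2-SVP, and the harmonic frequencies are computed there too; every barrier below is computed at B3LYP-D3(BJ)/def2-SVP in the gas phase; no lower barrier is named where the two lie within 1.0 kcal/mol; the zero of both barriers is the separated molecules; the free energies are for 298.15 K, each molecule taken as an ideal gas at 1 atm; at the saddle point the two molecules move as one: of two molecules' translation and rotation only one molecule's is left, and the free energy counts that loss where the electronic energy does not.

In electronic energy one finds a barrier of 17.8 kcal/mol for the formyl member and of 5.1 kcal/mol for the methoxy member: the two lie 12.7 kcal/mol apart, and the methoxy member has the lower barrier.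

The formyl member's barrier stands at 33.5 kcal/mol and the methoxy member's at 20.7 kcal/mol in free energy, a gap of 12.8 kcal/mol with the methoxy member as the lower.

The formyl member's barrier moves by +15.7 kcal/mol from electronic energy to free energy, the methoxy member's by +15.6 kcal/mol; the methoxy member's barrier less the formyl member's makes a gap of -12.7 kcal/mol before the change and of -12.8 kcal/mol after, a move of 0.1 kcal/mol.

Across 509 counted pairs of 516 reactions in this class, a single barrier moves by a median of 15.2 kcal/mol, the gap of a pair by a median of 0.4 kcal/mol, signs left aside; eight of ten gaps stay within 0.7 kcal/mol; among the 357 pairs with a called gap in electronic energy the order is the same in free energy for 325, the other way round for none and too close to call for 32; this pair is one of those counted.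

Where a further pair of the class comes in, the gap in electronic energy carries over to free energy as it is, within 0.7 kcal/mol in eight cases of ten; a single barrier is another matter: its median move, 15.2 kcal/mol, is at least twice the gap's, 0.4 kcal/mol; the 0.7 kcal/mol comes from the spread of the gaps' moves and says nothing of the error of the harmonic treatment.

With 0.1 kcal/mol, the move of this pair's gap lies within the allowance of 0.7 kcal/mol; the pair's order holds: the methoxy member has the lower barrier in electronic energy and in free energy.

How often such an estimate holds was counted on some computed cases of the class; for further cases it may hold less often.

Each member's transition state is the exo one; the endo paths are not compared here.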